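`COc1ccc([N:8]2[CH2:9][C:1](C)(C)[C:7]2=O)cc1>>COc1ccc([N:8]=[C:7]=O)cc1.C[C:1](C)=[CH2:9]`

`C[C:1]1(C)[CH2:9][N:8](c2ccc([N+](=O)[O-])cc2)[C:7]1=O>>C[C:1](C)=[CH2:9].O=[N+]([O-])c1ccc([N:8]=[C:7]=O)cc1`

As drawn, from left to right, either reaction is a [2+2] cycloreversion of a beta-lactam to an alkene and an isocyanate.

In the 4-methoxyphenyl member and in the 4-nitrophenyl member alike, the reacting core is the same four-membered ring, closed by N8, C9, C1 and C7. C7 is the carbonyl carbon of the lactam and is bonded to N8 and to C1. C1 is a quaternary carbon that bears two methyl groups and is bonded to C7 and to C9. C9 is a methylene carbon between C1 and N8. N8 is the ring nitrogen, with three bonds: to C7, to C9 and to a benzene ring. Two ring bonds break, C1-C7 and C9-N8, and they stand opposite each other in the ring. Each of the two remaining ring bonds, C1-C9 and N8-C7, rises to a double bond. No bond forms between atoms that are apart in the reactant. One fragment carries C1 and C9: an alkene with both methyl groups on C1 and a terminal methylene at C9, the same product in both reactions. The other fragment carries N8, C7 and the carbonyl oxygen: an aryl isocyanate. The one change is the group on N8, a 4-methoxyphenyl group in one member and a 4-nitrophenyl group in the other. This aryl group sits directly on N8, a reacting atom, and stays there in the isocyanate. Its methoxy or nitro group stands further off, on the benzene carbon opposite the one bonded to N8.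

Each structure is the one optimised at B3LYP-D3(BJ)/def2-SVP, whatever the level of its energy; electronic energy and the gas phase apply to every barrier here; no lower barrier is named where the two lie within 1.0 kcal/mol; the zero of both barriers is the reactant at its lowest located minimum. At B3LYP/def2-SVP the barrier is 55.2 kcal/mol for the 4-methoxyphenyl member and 56.7 kcal/mol for the 4-nitrophenyl member, a gap of 1.5 kcal/mol with the 4-methoxyphenyl member as the lower. At B3LYP-D3(BJ)/def2-SVP one finds a barrier of 55.3 kcal/mol for the 4-methoxyphenyl member and of 56.8 kcal/mol for the 4-nitrophenyl member; the gap is 1.5 kcal/mol, and the lower barrier is the 4-methoxyphenyl member's. The 4-methoxyphenyl member's barrier moves by +0.1 kcal/mol from B3LYP/def2-SVP to B3LYP-D3(BJ)/def2-SVP, the 4-nitrophenyl member's by +0.1 kcal/mol; the gap, the 4-nitrophenyl member's barrier less the 4-methoxyphenyl member's, stays at +1.5 kcal/mol: unchanged to the tenth. Among 41 counted pairs that 32 reactions of the class form, the same change of level moves a barrier by 0.3 kcal/mol in the median and a pair's gap by 0.2 kcal/mol, sizes without sign; eight of ten gaps move by 0.4 kcal/mol or less; of the 14 pairs with a called gap at B3LYP/def2-SVP the order is the same at B3LYP-D3(BJ)/def2-SVP for 12, the other way round for none and too close to call for 2; the class's count takes in this pair too. Should a further pair of this class come up, carry the gap over from B3LYP/def2-SVP to B3LYP-D3(BJ)/def2-SVP unchanged and allow 0.4 kcal/mol, which covers eight cases of ten; the barriers themselves move somewhat further: 0.3 kcal/mol in the median against 0.2 kcal/mol, less than twice as far; what is counted is what the change of level does to a pair's gap, not the error of either level. For this pair the gap's move is 0.0 kcal/mol: within the 0.4 kcal/mol that covers eight cases of ten; the pair's order holds: the 4-methoxyphenyl member has the lower barrier at B3LYP/def2-SVP and at B3LYP-D3(BJ)/def2-SVP.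

How often such an estimate holds was counted on some computed cases of the class; for further cases it may hold less often.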